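Let us start with what is drawn on the board, `C=CO[C@H:12]([C:7]#[CH:11])[O:9][c:13]1[cH:3][cH:5][cH:6][cH:1][cH:2]1>>C=CO[CH:12]=[C:7]=[CH:11][C@H:3]1[C:13](=[O:9])[CH:2]=[CH:1][CH:6]=[CH:5]1`. C12 carries four different things: a hydrogen, the vinyloxy oxygen, the alkyne carbon C7 and the phenoxy oxygen O9. C11 is the free end of the alkyne and bears only a hydrogen. O9 sits on ring carbon C13, and C3 is the ring carbon next to C13, again with only a hydrogen. Reading across the arrow, C3-C11 forms and O9-C12 breaks. C12-C7 rises to a double bond, C7-C11 drops to a double bond, and C13-O9 rises to a double bond. The six atoms O9, C13, C3, C11, C7 and C12 make up the ring at the transition state, and we end at `C=CO[CH:12]=[C:7]=[CH:11][C@@H:3]1[CH:5]=[CH:6][CH:1]=[CH:2][C:13]1=[O:9]`, where C3 has become a saturated ring carbon.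

What would one say with no computer at hand? The forecaster reasoned that the second oxygen on C12 would steady some positive character on that carbon as it leaves O9. It thought that the open end at C11 should meet nothing in its way at C3. It therefore expected a barrier somewhat under the usual one for aryl ether rearrangements. For the reaction energy, the forecaster argued that the ring's lost delocalisation would be only partly repaid by the new carbonyl and the dienone. It reasoned that turning the alkyne into an allene would cost a bit extra, and that conjugation of the allene through the vinyloxy oxygen should give something back. The product was expected to lie somewhat above the reactant.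

Now we need an energy, and with it a convention: what follows is electronic energy at ωB97M-V/def2-TZVP on geometries from B3LYP-D3(BJ)/def2-SVP in the gas phase wherever nothing else is named, with each barrier counted from the reactant at its lowest located minimum. For the height of the saddle point the calculation returns a barrier in electronic energy above the reactant at its lowest located minimum at ωB97M-V/def2-TZVP//B3LYP-D3(BJ)/def2-SVP in the gas phase that comes to 41.5 kcal/mol. The blind forecast of 30.0 kcal/mol for the barrier in electronic energy above the reactant at its lowest located minimum at ωB97M-V/def2-TZVP//B3LYP-D3(BJ)/def2-SVP in the gas phase came out 11.5 kcal/mol too low. Across the arrow we find a reaction energy of 10.2 kcal/mol in electronic energy between the separate, relaxed molecules of the two sides at ωB97M-V/def2-TZVP//B3LYP-D3(BJ)/def2-SVP in the gas phase. On that side of the ledger, the blind forecast of 8.0 kcal/mol for the reaction energy in electronic energy between the separate, relaxed molecules of the two sides at ωB97M-V/def2-TZVP//B3LYP-D3(BJ)/def2-SVP in the gas phase came out 2.2 kcal/mol too low.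

From where do we count? Starting at the other zero, we get a barrier in electronic energy above the minimum at the reactant end of the path at ωB97M-V/def2-TZVP//B3LYP-D3(BJ)/def2-SVP in the gas phase that comes to 41.5 kcal/mol.

Next we keep the geometries and change the level: on the geometries optimised at B3LYP-D3(BJ)/def2-SVP, the saddle point's and those of the minima on both sides, the barrier in electronic energy above the reactant at its lowest located minimum in the gas phase comes to 33.0 kcal/mol at B3LYP-D3(BJ)/def2-SVP, 42.7 kcal/mol at M06-2X/6-31G(d), 42.5 kcal/mol at M06-2X/def2-TZVP, 41.9 kcal/mol at ωB97X-D/def2-SVP and 41.5 kcal/mol at ωB97M-V/def2-TZVP. Against the geometry's own level, in electronic energy in the gas phase, the change from B3LYP-D3(BJ)/def2-SVP to M06-2X/def2-TZVP//B3LYP-D3(BJ)/def2-SVP raises the barrier, counted from the reactant at its lowest located minimum, by 9.5 kcal/mol. Likewise, in electronic energy in the gas phase, the change from B3LYP-D3(BJ)/def2-SVP to ωB97X-D/def2-SVP//B3LYP-D3(BJ)/def2-SVP raises the barrier, counted from the reactant at its lowest located minimum, by 9.0 kcal/mol.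

The surroundings come at the end. Going from the gas phase to the SMD (solvation model based on density) continuum model of toluene at B3LYP-D3(BJ)/def2-SVP, in electronic energy, moves the barrier, counted from the reactant at its lowest located minimum, by 0.4 kcal/mol, which counts as about the same. Going from the gas phase to the SMD (solvation model based on density) continuum model of acetonitrile at B3LYP-D3(BJ)/def2-SVP, in electronic energy, moves the barrier, counted from the reactant at its lowest located minimum, by 0.4 kcal/mol, which counts as about the same.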